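`CCC/[C:4]([CH:7]=[C:8](C)[CH3:2])=[N:5]\C>>CCC/[C:4](=[CH:7]/[C:8](C)=[CH2:2])[NH:5]C`

`C/[N:5]=[C:4](\C#N)[CH:7]=[C:8](C)[CH3:2]>>C[NH:5]/[C:4](C#N)=[CH:7]\[C:8](C)=[CH2:2]`

Read from left to right, both reactions drawn here are of one class: each is a [1,5] sigmatropic shift of hydrogen from a methyl group, cis to the imine carbon and facing the lone pair of nitrogen, to the nitrogen of a 1-azadiene, giving a dienamine.

The same skeleton reacts in the propyl member and in the cyano member. C4 is the imine carbon, double-bonded to N5, and N5 bears a methyl group. C4 is also joined to C7, C7 is double-bonded to C8, and C8 carries two methyl groups, one of which is C2, the carbon that gives up H2. In both members the H2-N5 bond forms and the H2-C2 bond breaks. The chain between these two ends rearranges as drawn: C2-C8 rises to a double bond, C7-C4 rises to a double bond, C8-C7 drops to a single bond and C4-N5 drops to a single bond. The one group that differs is the substituent on C4: a propyl group in the propyl member, a cyano group in the cyano member. It sits on an atom of the reacting chain, as C4 takes part in the shift of the double bonds and stands next to N5, the atom that receives H2. Each product has a terminal methylene at C2, a methyl group still on C8, a double bond between C7 and C4, and an amine nitrogen N5 bearing the former H2 and its methyl group.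

The level B3LYP-D3(BJ)/def2-SVP and the gas phase apply to every barrier here; both members' barriers are counted from the reactant at its lowest located minimum; both kinds of energy are computed on one set of geometries, optimised at B3LYP-D3(BJ)/def2-SVP, with the harmonic frequencies from there; two barriers that lie 1.0 kcal/mol or less apart count as too close to call; 298.15 K and 1 atm, ideal gas, are the conditions of the free energies.

In electronic energy, the propyl member has a barrier of 23.1 kcal/mol and the cyano member one of 25.0 kcal/mol; between the two lies a gap of 1.9 kcal/mol, the propyl member being the lower.

In free energy the calculation gives 22.6 kcal/mol for the propyl member and 23.1 kcal/mol for the cyano member: the two lie 0.5 kcal/mol apart, too close to call.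

The propyl member's barrier moves by -0.5 kcal/mol from electronic energy to free energy, the cyano member's by -1.9 kcal/mol: the gap (the cyano member's barrier less the propyl member's) goes from +1.9 kcal/mol to +0.5 kcal/mol and so moves by 1.4 kcal/mol.

Taking the counted pairs of the class together, 163 pairs of 135 reactions, a gap moves by 0.3 kcal/mol in the median where a barrier moves by 1.9 kcal/mol (sizes alone), and by 0.7 kcal/mol or less in eight pairs of ten; where the gap is called in electronic energy, in 91 pairs, the order holds in free energy in 83, turns in none and is too close to call in 8; this pair is one of those counted.

Where a further pair of the class comes in, what the gap is in electronic energy serves as the estimate in free energy, and eight of ten stay within 0.7 kcal/mol of that; against a gap's 0.3 kcal/mol, a barrier's own median move is 1.9 kcal/mol: twice as much or more; these numbers leave aside how near the harmonic treatment comes to the truth.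

For this pair the gap's move is 1.4 kcal/mol: beyond the 0.7 kcal/mol that covers eight cases of ten; the order of the two is called in electronic energy and too close to call in free energy.

How often such an estimate holds was counted on some computed cases of the class; for further cases it may hold less often.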